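Start at the reactant end of the path, before any bond has started to change: two separate molecules, `C/[N+:1]([CH2-:3])=[CH:8]/C#N` and `CS[C:2]#[CH:6]`, and at the other end one molecule, `CS[C:2]1=[CH:6][CH2:3][N:1](C)[C@@H:8]1C#N`. The step drawn here, read from left to right, is a 1,3-dipolar cycloaddition of an azomethine ylide to an alkyne.

Ylide atoms in order: C3, N1, C8. N1 is the middle atom; it carries a methyl group and the formal positive charge, and it is drawn with a double bond to C8. C3 is a methylene end with the formal negative charge, and it bears only its two hydrogens. C8 bears one hydrogen and the cyano group, so the cyano carbon stands right next to a reacting atom. The alkyne is the second molecule, with C2 and C6 as its reacting atoms. C2 bears the methylthio group, attached through sulfur. C6 is the terminal carbon and bears one hydrogen.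

Now the bonds. C8-C2 forms: this new bond joins the cyano-bearing carbon of the ylide to the sulfur-bearing carbon of the alkyne. C3-C6 forms: this new bond joins the methylene end to the terminal alkyne carbon. C2-C6 is drawn triple in the alkyne and double in the product, so it drops to a double bond in the same step. C3-N1 is drawn single on both sides, so the drawing tells me nothing about it. No bond breaks outright in this drawing: every atom of both molecules ends up in the one product.

The product holds a ring of five atoms, four carbons and one nitrogen. Going round it: N1, C3, C6, C2, C8, and back to N1. The formal charges are gone: N1 is a neutral nitrogen with three single bonds, to its methyl group, C3 and C8. C8 is now a stereocentre, with hydrogen, the cyano group, N1 and C2 on it, and the drawing gives it one definite configuration. C2 keeps the methylthio group and C6 keeps its hydrogen, and these two carbons carry the ring's double bond. C3 is a ring methylene between N1 and C6. Worth remembering: the cyano and methylthio groups end up on neighbouring ring atoms, C8 and C2.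

How far a bond has come means the share that it has made of its change in Wiberg bond order between the path's two ends; energies are electronic, at B3LYP-D3(BJ)/def2-SVP, in the gas phase, counted from the complex of the two partners. The step has a barrier of 4.6 kcal/mol and a reaction energy of -67.8 kcal/mol. The saddle point has C8-C2 at 2.60 Å (bond order 0.16) and C3-C6 at 2.33 Å (bond order 0.26). 20%: so far, on the mean, the two forming bonds have come at the saddle point; over 123 steps of the class, computed alike, the median is 21%, and the middle eight tenths run from 15% to 23%: this step lies inside that span. Up to a reaction energy of -67.2 kcal/mol, their median, these steps make up the more downhill half, with saddle points at a median of 19%; the other half at 22%: in this class the bonds have come less far at the saddle points of the more downhill steps; this step is of the more downhill half. Three classes, computed alike and ordered by their median reaction energies, each with that median and, behind it, the median of how far the bonds have come at its saddle points: this step's own class, 123 steps: -67.2 kcal/mol, 21%; 43 steps of the kind a retro-Diels-Alder loss of an alkene from a bicyclooctadiene to an arene: -10.3 kcal/mol, 50%; 509 steps of the kind a Cope rearrangement: -2.0 kcal/mol, 49%.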